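How far along its path does the saddle point of this step lie, and does that go with others of its kind?

Let us take what the drawing gives us, slowly and atom by atom: `C/[N+:3]([CH2-:6])=[CH:9]\C#N.CC(=O)[C:7]#[CH:5]>>CC(=O)[C:7]1=[CH:5][CH2:6][N:3](C)[C@@H:9]1C#N`.

One molecule is `C/[N+:3]([CH2-:6])=[CH:9]\C#N`. Its nitrogen, N3, has a formal plus charge and bears a methyl group. One carbon on N3 is C6, a methylene end with a formal minus charge. The other carbon on N3 is C9, which carries one hydrogen and a cyano group.

The partner is `CC(=O)[C:7]#[CH:5]`, a terminal alkyne with a triple bond between C7 and C5. C5 bears one hydrogen. C7 bears an acetyl group, the carbonyl carbon of that ketone being the direct neighbour of C7.

The step drawn here, read from left to right, is a 1,3-dipolar cycloaddition of an azomethine ylide to an alkyne.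

Now follow the atoms across the arrow. Two bonds form, and each joins carbon to carbon. C9-C7 forms between the carbon with the cyano group and the carbon with the acetyl group. C6-C5 forms between the methylene end and the alkyne carbon with the hydrogen. You can see it as the two outer atoms of the chain C6, N3, C9 linking up with the two atoms of the alkyne unit. No bond breaks outright. C7-C5 is a triple bond in the alkyne and is drawn as a double bond in the product, and N3-C9, drawn as a double bond in the ylide, drops to a single bond.

That product is `CC(=O)[C:7]1=[CH:5][CH2:6][N:3](C)[C@@H:9]1C#N`, and it has a five-membered ring. Going round it, you meet C7, C5, C6, N3 and C9. Every group we started with is still in its place: the acetyl group on C7, the cyano group on C9 and the methyl group on N3. C5 keeps its hydrogen, and C6 is now a methylene group between C5 and N3. C9 keeps its hydrogen as well, and it is drawn as a stereocentre with one definite configuration. The formal charges on N3 and C6 are gone from the drawing, and the product is a neutral molecule.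

How far a bond has come means the share that it has made of its change in Wiberg bond order between the path's two ends; energies are electronic, at B3LYP-D3(BJ)/def2-SVP, in the gas phase, counted from the complex of the two partners. This step's barrier is 1.7 kcal/mol and its reaction energy -69.5 kcal/mol. At the saddle point C9-C7 measures 2.67 Å (bond order 0.12) and C6-C5 measures 2.35 Å (bond order 0.24). At the saddle point the two forming bonds have come 15% of their way on the mean; its class, 123 steps computed alike, has a median of 21%, with eight of ten from 15% to 23%: this step lies at the lower edge of that span, within a point of its end. Halved at the median of their reaction energies, -67.2 kcal/mol, these steps show a median of 19% at the saddle points of the more downhill half and of 22% in the other half: in this class the bonds have come less far at the saddle points of the more downhill steps; this step is of the more downhill half. The 87 classes computed alike, cut in three by their median reaction energies: in the most downhill third (-107.9 kcal/mol to -31.5 kcal/mol) the classes' saddle points lie at a median of 27%, in the middle third at 39%, in the third at the uphill end (-9.5 kcal/mol to +39.7 kcal/mol) at 51%; this step's class, at -67.2 kcal/mol, is of the first third; for related steps textbooks know this direction, the more downhill the earlier the saddle point, as the Hammond postulate. A next step of this step's class has 6 points to allow for around the class's median: eight of ten or more of its steps keep within that; less far the more downhill that next step is.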